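Start with the drawing: `C[n:6]1[n:8][n:9][c:7](-c2ccc(Cc3ccccc3)o2)[n:3]1>>C[N-:6][N+:3]#[C:7]c1ccc(Cc2ccccc2)o1.[N:8]#[N:9]`. The tetrazole ring carries two groups. A methyl group sits on N6, and C7, the lone carbon of that ring, carries a furan ring through a furan carbon next to the furan oxygen. The other carbon next to the furan oxygen bears a benzyl group, a methylene linking the furan to a phenyl ring. As drawn, from left to right, this step is a loss of dinitrogen from a 2-substituted tetrazole to a nitrile imine.

Going round the five-membered ring from the methylated nitrogen, the atoms run N6, N8, N9, C7 and N3, and N3 closes back onto N6. The methyl group is the only substituent on any of the ring nitrogens: N3, N8 and N9 carry nothing. N8 and N9 sit side by side between N6 and C7, and N3 is the lone atom on the other path between those two.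

Two bonds break, C7-N9 and N6-N8. Those two cuts release the N8 and N9 pair from the ring as dinitrogen, the two atoms joined by a triple bond and bearing nothing else. One molecule gives two here, and the tetrazole ring is gone from the open-chain product. In that product, C7 bears the furan and a triple bond to N3. N3 carries a formal positive charge and a single bond to N6, and N6 holds the methyl group and a formal negative charge.

On geometries from B3LYP-D3(BJ)/def2-SVP throughout: electronic energies in the gas phase, with barriers from the reactant at its lowest located minimum. The barrier of this step: 43.5 kcal/mol at B3LYP/def2-SVP; 43.3 kcal/mol at B3LYP-D3(BJ)/def2-SVP; the move, -0.2 kcal/mol. Its class, 274 steps computed alike, has a median of -0.1 kcal/mol for that change, with eight of ten from -0.5 kcal/mol to +0.3 kcal/mol: this step lies inside that span. The class's median move, -0.1 kcal/mol, is slight, and the allowance is what counts; what carries over to a next step computed alike is the barrier at B3LYP/def2-SVP plus the class's median, with an allowance of 0.4 kcal/mol, as an estimate of the barrier at B3LYP-D3(BJ)/def2-SVP: for eight of ten or more of the counted steps the allowance was enough. Left as they are, this step's two barriers are 0.2 kcal/mol apart; adding the median gives 43.4 kcal/mol and leaves 0.1 kcal/mol: within the allowance. This step is one of the 274 steps counted.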